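Start with the groups on the reacting atoms, as you can read them off the drawing: `C=C1[CH:9](N)[CH:2]1[CH2:1][C:4](C)=O>>C=C([CH:9](N)[C:4](C)=O)[CH:2]=[CH2:1]`. The bonds that change in this step: a carbon-carbon bond forms, two carbon-carbon bonds break and a carbon-carbon single bond becomes a double bond; the members of its class, steps that start from one molecule, drawn from two public data sets and recomputed here, share this pattern. The class takes in which changing bonds share an atom and leaves out all else in a structure; in size the members go up to 10 non-hydrogen atoms.

What is the reactant? It is a ketone carrying a three-membered carbon ring, and that ring bears an exocyclic methylene group on one of its carbons. Which groups stand on the reacting atoms? C9 is a ring carbon with one hydrogen and an amino group, bonded to the methylene-bearing ring carbon and to C2. C2, the remaining ring carbon, has one hydrogen and carries the side chain. That side chain begins at C1, a methylene carbon bonded to C4. C4 is the carbonyl carbon of the ketone, and it also bears a methyl group.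

Where does the step act? In the ring and in the side chain. C9-C2 breaks, so the ring opens. C4-C1 breaks as well, and C9-C4 forms. C2-C1 rises to a double bond. At the saddle point the reacting atoms C9, C4, C1 and C2 form a ring of four atoms.

And the product? It is an open-chain diene with a new vinyl group made of C2 and C1. C9 now bears an acetyl group through C4, beside its amino group.

In this class one molecule passes through the saddle point; level, geometries and harmonic frequencies: B3LYP-D3(BJ)/def2-SVP; an ideal gas, 298.15 K, 1 atm; barriers count from the minimum at the reactant end of the path. From electronic to Gibbs free energy a barrier adds three changes: zero-point energy, thermal enthalpy, and entropy times minus the temperature. This step has an electronic barrier of 55.6 kcal/mol; in free energy it stands at 55.3 kcal/mol: a correction of -0.3 kcal/mol. The class is counted over 406 steps: their median correction is -2.1 kcal/mol, and four in five of them fall between -3.5 kcal/mol and -1.0 kcal/mol; the step told here lies over that range. A margin of 1.4 kcal/mol around the electronic barrier less 2.1 kcal/mol took in at least four in five of these steps: keep it for a further step. Here: 55.6 kcal/mol less 2.1 kcal/mol leaves 53.5 kcal/mol, against 55.3 kcal/mol computed: 1.8 kcal/mol apart, outside the margin. B3LYP-D3(BJ)/def2-SVP puts this step's electronic barrier too low: on the same geometries ωB97M-V/def2-TZVP gives 62.7 kcal/mol.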